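What barrier and what transition state does this step have: `c1ccc(O/[CH:2]=[CH:8]/[CH:1]=[CH2:7])cc1.FC(F)[CH:4]=[O:5]>>FC(F)[C@@H:4]1[CH2:7][CH:1]=[CH:8][C@@H:2](Oc2ccccc2)[O:5]1`?

The forecaster could see the structures, the bonds that change, the level and the medium; it could see no number of the calculation. The step drawn here, read from left to right, is a hetero-Diels-Alder reaction of a diene with a heterodienophile. Partner A is `[CH2:7]=[CH:1]/[CH:8]=[CH:2]/Oc1ccccc1`, which bears C1, C2, C7 and C8, and partner B is `[O:5]=[CH:4]C(F)F`, which bears C4 and O5. Partner A carries a phenoxy group on C2, and its other end, C7, is an unsubstituted methylene end. Partner B carries a difluoromethyl group on C4, the carbon of its carbonyl group. Two bonds form, C7-C4 and C2-O5, and they close a ring of six atoms in the product. In that ring C1-C8 rises to a double bond, while C7-C1 and C8-C2 each drop to a single bond. C4-O5 drops to a single bond as well.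

The forecaster reasoned that the phenoxy group should raise the electron density at the ends of partner A and enrich C7 in particular. The forecaster thought the difluoromethyl group should make C4 a strong electrophile. It reasoned that C7 should therefore attack C4 first. The forecaster expected C7-C4 to be substantially advanced at the transition state. The forecaster expected C2-O5 to lag well behind, since bonding between C2 and the partially negative O5 should develop late. The forecaster concluded that the transition state should be early, with one bond partly made and the other barely begun. The forecaster argued that a polar step with well matched partners should have a barrier below that of a parent hydrocarbon case. The forecaster reasoned that electronic energies should still show a real hump, and it judged from all this how high the barrier should be.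

Now for the calculation, starting with the energies: unless the sentence names something else, read every energy as electronic energy at ωB97M-V/def2-TZVP on geometries from B3LYP-D3(BJ)/def2-SVP in the gas phase and every barrier as measured from the separated molecules. The step as a whole comes with a -40.3 kcal/mol reaction energy in electronic energy between the separate, relaxed molecules of the two sides at ωB97M-V/def2-TZVP//B3LYP-D3(BJ)/def2-SVP in the gas phase. For the climb to the saddle point, one set of structures, the saddle point and the minima on both sides as optimised at B3LYP-D3(BJ)/def2-SVP, gives a barrier in electronic energy above the separated molecules in the gas phase of 3.2 kcal/mol at B3LYP-D3(BJ)/def2-SVP, 10.5 kcal/mol at B3LYP/6-31G(d), 6.5 kcal/mol at PBE0-D3(BJ)/def2-TZVP and 10.6 kcal/mol at ωB97M-V/def2-TZVP. The blind forecast of 13.0 kcal/mol for the barrier in electronic energy above the separated molecules at ωB97M-V/def2-TZVP//B3LYP-D3(BJ)/def2-SVP in the gas phase turned out 2.4 kcal/mol too high.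

The next question is the geometry of the saddle point. The optimised structure has C7-C4 measuring 2.00 Å at the transition state. The forecast of 2.05 Å for C7-C4 turned out 0.05 Å too long, which counts as a hit. For the carbon-oxygen bond, the same structure has C2-O5 measuring 2.26 Å. The forecast of 2.60 Å for C2-O5 turned out 0.34 Å too long. In the closed ring the calculation has C7-C4 measuring 1.54 Å at the product end of the path and C2-O5 measuring 1.43 Å.

What remains is the look of the transition state. By bond order is meant the Wiberg bond order in the IAO basis, by charge the IAO charge, at B3LYP-D3(BJ)/def2-SVP. The two new bonds stand at a C7-C4 bond order of 0.49 at the transition state and a C2-O5 bond order of 0.20. Within the chain of partner A, the saddle point has a C1-C8 bond order of 1.43, a C7-C1 bond order of 1.38 and a C8-C2 bond order of 1.41. The carbonyl group of partner B shows a C4-O5 bond order of 1.46. Electron flow between the molecules is also computed: partner A has given up 0.33 e of charge at the transition state, and partner B has taken up 0.33 e of charge at the transition state. The saddle point is further described by a synchronicity of 0.60 at the transition state, and the path has a single stage. On the two forming bonds, C7-C4 has made 48% of its change in bond order at the transition state, and C2-O5 has made 21% of its change in bond order. The two forming bonds have made 34% of their change in bond order on average. The blind forecast that the transition state would be early holds: the transition state is early.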